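Take `C[CH:7](OC(O)[C:2](O)=[O:8])[OH:3]>>C[C:7](OC(O)[CH:2](O)[OH:8])=[O:3]`: C2-H7 and O8-H3 have to be made, C7-H7 and O3-H3 have to be broken. The class of this step gathers steps that start from one molecule, drawn from two public data sets and recomputed alike, in each of which, as here, a carbon-hydrogen bond forms, a hydrogen-oxygen bond forms, a carbon-hydrogen bond breaks, a hydrogen-oxygen bond breaks, a carbon-oxygen single bond becomes a double bond and a carbon-oxygen double bond becomes a single bond. The class takes in which changing bonds share an atom and leaves out all else in a structure; in size the members go up to 10 non-hydrogen atoms. The starting molecule is an open chain with a carboxylic acid at one end and a methyl group at the other. C7 stands next to that methyl group and carries H7, the hydroxyl oxygen O3 with its H3, and the chain oxygen. That chain oxygen leads to a carbon with a hydroxyl group of its own, and this carbon is joined to C2, the acid carbon. C2 carries a hydroxyl group and the carbonyl oxygen O8. H7 leaves C7 and ends on C2; H3 leaves O3 and ends on O8. C7-O3 rises to a double bond and C2-O8 drops to a single bond. At the saddle point the reacting atoms C7, H7, C2, O8, H3 and O3 form a ring of six atoms. The product is an ester of acetic acid: C7 is now a carbonyl carbon with O3 as its carbonyl oxygen, and C2 bears the former H7 and two hydroxyl groups, one of them O8 with the former H3. Geometries from B3LYP-D3(BJ)/def2-SVP; on them electronic energies in the gas phase, barriers from the minimum at the reactant end of the path. At B3LYP-D3(BJ)/def2-SVP this step's barrier is 43.4 kcal/mol, at ωB97M-V/def2-TZVP 48.3 kcal/mol: a move by +4.9 kcal/mol. That move has a median of +3.2 kcal/mol in its class (80 steps computed alike) and runs from +1.9 kcal/mol to +5.4 kcal/mol in eight of ten: this step lies inside that span. For a next step of this class computed alike: add the class's median to the barrier at B3LYP-D3(BJ)/def2-SVP and allow for 2.2 kcal/mol: in eight of ten or more of these steps the sum lay that near the barrier at ωB97M-V/def2-TZVP. Two distances for this step: 4.9 kcal/mol between its barriers at B3LYP-D3(BJ)/def2-SVP and at ωB97M-V/def2-TZVP as they stand, 1.7 kcal/mol once the median is added (46.6 kcal/mol): the latter is within the allowance. This step is one of the 80 steps counted.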